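Bonds to track in `C[CH:5]=O.C=N[CH:9]=[CH2:3]>>C=N[CH:9]([C:5](C)=O)[CH3:3]`: H5-C3 forms, C5-C9 forms, C5-H5 breaks. C9-C3, drawn double in the reactant, drops to a single bond. The aldehyde `C[CH:5]=O` gives up its aldehyde hydrogen H5 and its carbonyl carbon C5 to the two carbons of the vinyl group in `C=CN=C`. The product is one molecule, `C=NC(C)C(C)=O`.

What sits around the reacting atoms? C5 carries a methyl group and the carbonyl oxygen. C9 is bonded to the imine nitrogen, which itself carries a terminal methylene. C3 is the unsubstituted methylene end of the vinyl group. H5, C5, C9 and C3 are the reacting atoms, so the transition state holds a ring of four atoms.

Questions for myself. How stretched is the bond to hydrogen that breaks, and how close are the two new contacts? Which of the two new bonds has come further? Where does charge sit on the four ring atoms? How high is the barrier, and what does the way back cost?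

Geometry comes next: the saddle point shows 1.39 Å for H5-C3 and 2.09 Å for C5-C9 and 1.34 Å for C5-H5 at the transition state.

A note on definitions for what comes now: the bond orders are of Wiberg's kind, in the IAO basis and the charges are IAO charges, at B3LYP-D3(BJ)/def2-SVP on the data set's geometries. On the two new bonds, at the transition state, H5-C3 and C5-C9 are about equally far along. In shares of the change, H5-C3 has made 43% of its change in bond order at the transition state, and C5-C9 has made 41% of its change in bond order. For the breaking bond, C5-H5 has made 52% of its change in bond order. The former double bond appears as C9-C3 with a bond order of 1.17. On where the saddle point stands between the two sides: the saddle point is central.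

Charges on the ring: the calculation gives C5 with a charge of 0.34 e at the transition state and H5 with a charge of 0.10 e. On the vinyl side it gives C9 with a charge of -0.15 e and C3 with a charge of -0.23 e.

Now the energies, with the convention noted once: what follows is electronic energy at B3LYP-D3/TZVP in the gas phase wherever nothing else is named, with each barrier counted from the separate reactants, each as the data set optimised it on its own. The energies are the RGD1 data set's own, at B3LYP-D3/TZVP; the set assigned the saddle point to this reaction with a trained classifier and reports no path followed from it at a DFT level; bond orders and charges are ours, at B3LYP-D3(BJ)/def2-SVP on the data set's geometries. For the forward direction the calculation gives a 57.8 kcal/mol barrier in electronic energy at B3LYP-D3/TZVP in the gas phase (above the separate reactants, each as the data set optimised it on its own). Comparing the two sides, it gives a reaction energy of -25.2 kcal/mol in electronic energy at B3LYP-D3/TZVP in the gas phase (between the molecules of the two sides, each as the data set optimised it on its own). For the back reaction it gives a reverse barrier of 82.9 kcal/mol in electronic energy at B3LYP-D3/TZVP in the gas phase (above the product as the data set optimised it on its own).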